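`CC[C:1](=[O:9])/[C:5](Cl)=[C:4](/C)[O:7][SiH:2](C)C`

Read as drawn, the molecule carries an ethyl group on the carbonyl carbon C1, a methyl group on the enol carbon C4, and a chlorine on C5, the carbon that joins C1 to C4: `CC[C:1](=[O:9])/[C:5](Cl)=[C:4](/C)[O:7][SiH:2](C)C>>CC/[C:1]([O:9][SiH:2](C)C)=[C:5](\Cl)[C:4](C)=[O:7]`.

The step drawn here, read from left to right, is a 1,5-shift of a silyl group between the two oxygens of a silyl enol ether of a 1,3-dicarbonyl compound.

The reacting part of the reactant is one unbranched chain of six atoms. O9 is doubly bonded to C1, C1 is singly bonded to C5, C5 is doubly bonded to C4, C4 is singly bonded to O7, and O7 is singly bonded to the silicon atom Si2. Si2 bears one hydrogen and two methyl groups, which makes the migrating group a dimethylsilyl group. O9 has no bond beyond the one to C1, and no atom in the molecule carries a formal charge. Across the double bond between C5 and C4, the acyl group on C5 stands on the same side as O7, and the chlorine stands on the same side as the methyl group on C4.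

Six bonds change between the two structures: one forms, one breaks and four change their order. O9-Si2 forms and O7-Si2 breaks. C1-C5 rises to a double bond, and C4-O7 rises to a double bond. O9-C1 drops to a single bond, and C5-C4 drops to a single bond. The ethyl group, the methyl group on C4, the chlorine and the three substituents on Si2 keep their attachments on both sides of the arrow.

New in the product is a silyl enol ether at the other end of the chain: C1 now bears the silylated oxygen O9 beside its ethyl group, and C4 is the carbonyl carbon of an acetyl group. O9 stands on the same side of the new double bond as that acetyl group.

B3LYP-D3(BJ)/def2-SVP for energies, geometries and harmonic frequencies alike, an ideal gas at 298.15 K and 1 atm; in this class one molecule passes through the saddle point, and barriers count from the reactant at its lowest located minimum.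

The Gibbs free energy of activation is the electronic barrier plus the changes in zero-point energy and thermal enthalpy, plus the entropy term, which is minus the temperature times the change in entropy.

In electronic energy 7.1 kcal/mol, in free energy 8.3 kcal/mol: this reaction's correction comes to +1.2 kcal/mol.

The entropy term alone comes to +1.9 kcal/mol: a single molecule keeps its translation and nearly all its rotation on the way to the saddle point.

In the 106 reactions counted for this class the median correction is +1.2 kcal/mol, four in five from +0.4 kcal/mol to +2.2 kcal/mol; here it lies inside that range.

For a further reaction of the class: its electronic barrier plus 1.2 kcal/mol, margin 1.0 kcal/mol: enough in at least four of five counted reactions.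

7.1 kcal/mol plus 1.2 kcal/mol makes 8.3 kcal/mol; computed: 8.3 kcal/mol; the gap, 0.0 kcal/mol, lies inside the margin.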